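`n1[n:2][n:6]([c:3](n1)[S:7]CC(Nc1c(cccc1)[N+]([O-])=O)=O)-[c:5]1[cH:9]c(Cl)cc[c:8]1[CH3:4]`

What sits on each side of the moving bond N6-C5 in `n1[n:2][n:6]([c:3](n1)[S:7]CC(Nc1c(cccc1)[N+]([O-])=O)=O)-[c:5]1[cH:9]c(Cl)cc[c:8]1[CH3:4]`? Next to the axis, C8 bears a methyl group, C9 bears a hydrogen, C3 bears a sulfur substituent and N2 is bare. The source of both geometries and energies is OrbMol v2, a neural network potential. The bond N6-C5 joins a tetrazole ring to a benzene ring that also carries a chlorine, on the carbon bonded to C9. Within the tetrazole, N6 is bonded to both C3 and N2, and on the benzene ring, C5 is bonded to both C8 and C9. From S7 a chain runs through a methylene group to an amide, whose nitrogen carries another benzene ring bearing a nitro group. The motion is a turn around the bond that joins two aromatic rings, through the plane. Going through the plane brings C3 past C9 and N2 past C8. A second flat form, C3 beside C8, was left out.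

Working from the drawing alone, the forecaster first looked at the start, where the methyl group on C8 and the sulfur substituent on C3 seemed bound to force the rings well out of a common plane. Little favoured flatness, the forecaster reasoned, because the electrons of the azole nitrogen were already committed to its own ring, and the twist was pictured as falling a little short of perpendicular, with the methyl and the sulfur settling slightly to one side. The passage in question looked like the easier of the pair, as it kept the methyl group away from the sulfur. There the methyl group pressed only mildly against the lone pair of N2, and its hydrogens perhaps even gained some electrostatic comfort, while H9 was pushed toward the large sulfur on C3, a contact judged to cost as much or more, although the side chain could swing away and bend outward. The wide exterior angles of the tetrazole ring opened both bays, regained conjugation offset a little, and splaying of bond angles was left to relieve the rest. The forecaster therefore settled on a moderate barrier.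

Now for what the calculation found, beginning with the shape. At the transition state the angle between the two ring planes comes to 2°; it is about 80° at the start and about 55° at the end. The guess for the twist at the start, 75°, lay about 5° too narrow. The torsion angle C3-N6-C5-C8 measures 180° in the transition structure. Where C3 passes C9, the nearest approach is S7···H9 at 2.31 Å; on the edge where N2 faces C8, the closest contact at the transition state is N2···H4 at 2.50 Å. N6-C5 runs from 1.43 Å through 1.44 Å in the transition state to 1.43 Å. The angle N2-N6-C5 reads 121° in the transition structure, against 123° at the start and 123° at the end.

Turn next to the energies. Numbers mean gas-phase electronic energy, measured from the first minimum, where nothing else is named. The path holds a climb of 7.7 kcal/mol in electronic energy to the saddle point, and it carries a barrier of 9.6 kcal/mol in free energy at 298 K, low modes treated after Grimme. One starting conformer underlies the barrier. The forecast of 7.5 kcal/mol for the barrier in electronic energy was 0.2 kcal/mol too low. The end minus the start comes to 0.2 kcal/mol in electronic energy, and the two count as level. In free energy at 298 K, the end minus the start is 0.7 kcal/mol. The potential approximates ωB97M-V/def2-TZVPD.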